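The molecule is drawn here: `CC(C)[CH2:3][N:7]([C:4](=[O:2])[c:6]1c(O)ccc[n:1]1)[CH2:5]c1ccc(F)cc1`. At one end of the drawing an isobutyl group ends in the methylene carbon C3, which is bonded to the amide nitrogen N7. N7 also bonds to the methylene carbon C5 of a benzyl group, whose ring bears fluorine para to the attachment, and to the carbonyl carbon C4, which holds O2. C4 is bonded in turn to C6 of a pyridine ring; C6 stands beside the ring nitrogen N1 on one side and beside a carbon bearing a hydroxyl group on the other. The moving part is the bond C4-N7, with the carbonyl and the pyridine ring at one end of it and the isobutyl and benzyl groups at the other. What happens here is a rotation about the bond from carbon to nitrogen of a tertiary amide. In the form it leaves C3 stands on the side of O2, and in the form it reaches C5 does. The source of both geometries and energies is the neural network potential OrbMol v2.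

The forecaster began from the drawing alone and treated C4-N7 as an ordinary amide bond, whose turning had to break the overlap between the lone pair of N7 and the carbonyl, with N7 puckering and the axis stretching toward a plain single bond at the transition state. It took an unstrained tertiary amide in the gas phase as the baseline. The hydroxyl beside C6 seemed placed to donate a strong hydrogen bond to O2, holding the pyridine in the carbonyl plane and enriching O2, and the forecaster reasoned that this charge-separated ground state would add to the barrier, as the saddle point had a less basic carbonyl and a weaker hydrogen bond. Against that it set the N1 side of the ring pressing on C5, the group opposite O2 at the start, a strain that the substituents on N7 deepened and rotation relieved. It also judged that the electron-poor ring competed a little with nitrogen donation into the carbonyl. These influences looked roughly to cancel, leaving the barrier near the baseline, and isobutyl and benzyl seemed alike in size, so it placed the end states near each other in energy.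

The zero is the first minimum, with gas-phase electronic energy, where nothing else is named. The computation gives a 15.0 kcal/mol barrier in electronic energy and 14.3 kcal/mol as the free energy of activation at 298 K (Grimme's treatment of low modes). A single initial conformer lies behind the barrier. On the barrier in electronic energy the forecaster gave 16.0 kcal/mol, which is 1.0 kcal/mol too high. The end lies at 0.3 kcal/mol in electronic energy against the start, which counts as level, and in free energy at 298 K the end lies at 0.3 kcal/mol against the start. The potential imitates ωB97M-V in def2-TZVPD.

The geometry comes next, starting at the axis and moving outward to the carbonyl and the ring. At the saddle point C4-N7 measures 1.42 Å; it is 1.35 Å in the form it leaves and 1.35 Å in the form it reaches. On the axis at the transition state the forecaster said 1.45 Å, which is 0.03 Å too long. The sum of the three bond angles at N7 goes from 357° in the form it leaves to about 335° in the transition structure and to 360° in the form it reaches. C4-O2 stands at 1.22 Å at the saddle point, against 1.24 Å in the form it leaves and 1.25 Å in the form it reaches, and C4-C6 passes from 1.50 Å through 1.48 Å at the saddle to 1.50 Å. At the transition state the departure from flat about C4-C6 comes to about 5°; it is about 25° in the form it leaves and about 20° in the form it reaches. The torsion angle O2-C4-N7-C3 is about 5° in the form it leaves, 67° at the saddle and about -165° in the form it reaches, and the dihedral angle O2-C4-N7-C5 reads -58° in the transition structure, against about -155° in the form it leaves and about 10° in the form it reaches. C3-N7 turns as well on the way. At the transition state both groups on N7 lean toward O2, one on each face of the carbonyl plane. Only one of the two ways over the top was followed.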